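`CCC(=O)[C:5]1=[CH:3][C:1](=O)[C:4](=[O:7])[O:10]1>>CCC(=O)[C:5]([CH:3]=[C:1]=O)=[O:10].[C-:4]#[O+:7]`

`CC(=O)N(C)[C:5]1=[CH:3][C:1](=[O:6])[C:4](=[O:7])[O:10]1>>CC(=O)N(C)[C:5]([CH:3]=[C:1]=[O:6])=[O:10].[C-:4]#[O+:7]`

Taken from left to right as drawn, the one reaction is a loss of carbon monoxide from a furan-2,3-dione to an alpha-oxoketene and so is the other.

In both reactions the left-hand side is one molecule, a furan-2,3-dione with a five-membered ring, and the right-hand side is two molecules, an alpha-oxoketene and carbon monoxide. The ring runs from O10 through C4, C1, C3 and C5 back to O10, with O7 doubly bonded to C4 and a double bond between C3 and C5. Two bonds break, O10-C4 and C4-C1, and the ring is open on the right-hand side. No atoms are joined there that were unconnected on the left. C4 and O7 make up the carbon monoxide, in which C4-O7 rises to a triple bond. In the open chain, O10-C5 rises to a double bond, C3-C5 drops to a single bond and C1-C3 rises to a double bond. The one group that is changed stands on C5: a propanoyl group, bound through its carbonyl carbon, in the propanoyl member, and an acetyl(methyl)amino group, bound through its nitrogen, in the acetyl(methyl)amino member. On the left-hand side C5 is a ring carbon; on the right-hand side it is a carbonyl carbon of the chain bearing the same group. On both sides the group is on an atom whose bonds change. C5 is an end of neither breaking bond, and its neighbour O10 is an end of one.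

Reactants and products keep the structures optimised at B3LYP-D3(BJ)/def2-SVP, where their harmonic frequencies are computed as well; either member's reaction energy is a difference between the separate, relaxed molecules of the two sides: right-hand side less left-hand side; the level B3LYP-D3(BJ)/def2-SVP and the gas phase are common to the four reaction energies; two reaction energies within 1.0 kcal/mol of each other are too close to call; otherwise the more negative one is named as the lower; each free energy is that of ideal gases at 1 atm and 298.15 K; two product molecules have more free motion than the one reactant had, and only the free energy counts that gain of entropy.

In electronic energy, 13.8 kcal/mol is computed as the reaction energy of the propanoyl member, 15.4 kcal/mol as that of the acetyl(methyl)amino member, so that the propanoyl member lies 1.6 kcal/mol lower.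

In free energy the reaction energy of the propanoyl member is -1.4 kcal/mol and that of the acetyl(methyl)amino member 0.0 kcal/mol, so that the propanoyl member lies 1.4 kcal/mol lower.

Subtracting the propanoyl member's reaction energy from the acetyl(methyl)amino member's gives the energy of a formal exchange: the acetyl(methyl)amino member's reaction forwards, the propanoyl member's backwards.

As the kind of energy changes, the propanoyl member's reaction energy shifts by -15.2 kcal/mol, the acetyl(methyl)amino member's by -15.4 kcal/mol; the difference was +1.6 kcal/mol and becomes +1.4 kcal/mol: a change of 0.2 kcal/mol.

The count for this class covers 341 pairs built from 235 reactions: by size, reaction energies shift by 15.7 kcal/mol in the median and differences change by 0.3 kcal/mol; eight in ten differences change by no more than 0.6 kcal/mol; of 196 pairs with a lower member in electronic energy, that member is still the lower in free energy in 188, the other one in none, and the call is too close in 8; that count includes this pair.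

For one more pair from the class, the difference in electronic energy serves as the estimate in free energy, to within 0.6 kcal/mol eight times out of ten; the ranking is kept in 188 of 196 ranked pairs; one reaction energy alone shifts by 15.7 kcal/mol in the median, at least double the 0.3 kcal/mol of a difference; the 0.6 kcal/mol reflects how the differences scatter, not how accurate the harmonic treatment is.

This pair's own difference changes by 0.2 kcal/mol between the two settings, within the rule's 0.6 kcal/mol; the propanoyl member stays the lower member, in electronic energy and in free energy.

How often such an estimate holds was counted on some computed cases of the class; for further cases it may hold less often.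

B3LYP-D3(BJ)/def2-SVP puts the electronic reaction energies too high: on the same geometries ωB97M-V/def2-TZVP gives +7.5 kcal/mol for the propanoyl member and +8.3 kcal/mol for the acetyl(methyl)amino member.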